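Which bonds change in `C[C:1](c1ccccc1)=[N+:6]=[N-:2].[CH2:3]=[CH2:9]>>C[C@:1]1(c2ccccc2)[N:6]=[N:2][CH2:9][CH2:3]1`, and how high is the barrier of this step?

The bonds change in a ring of five reacting atoms at the saddle point: C1, N6, N2, C9 and C3, with C3 joined back to C1. As drawn, from left to right, this step is a 1,3-dipolar cycloaddition of a diazo compound to an alkene.

The diazo compound is `C[C:1](c1ccccc1)=[N+:6]=[N-:2]`. Its carbon C1 carries a methyl group and a phenyl group and is drawn with a double bond to N6, and N6 is drawn with a double bond to the terminal nitrogen N2. N6 bears a formal positive charge and N2 a formal negative charge, and the molecule as a whole is neutral. The alkene is ethene, `[CH2:3]=[CH2:9]`: two methylene carbons, C3 and C9, joined by a double bond, with four hydrogens and no other group.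

Each end of the diazo unit meets one carbon of ethene. At one end, C1-C3 forms. At the other end, N2-C9 forms. In the same step C1-N6 drops to a single bond and C3-C9 drops to a single bond. N6-N2 is drawn as a double bond on both sides of the arrow. The methyl group, the phenyl group and the hydrogens stay where they are drawn: no hydrogen moves, and no bond of the six-membered phenyl ring changes. The two molecules become one, and no atom leaves, so both nitrogens remain in the product.

The product, `C[C@@:1]1(c2ccccc2)[CH2:3][CH2:9][N:2]=[N:6]1`, holds a new five-membered ring. C1 now bears the methyl group, the phenyl group, N6 and C3, four different substituents, and is drawn as a stereocentre with one configuration. N6 and N2 carry no formal charge and link C1 to C9.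

Counted from the separated molecules; in this class two molecules meet at the saddle point; all at B3LYP-D3(BJ)/def2-SVP, geometries and harmonic frequencies too, as ideal gases at 298.15 K and 1 atm each. A Gibbs free energy of activation adds to the electronic barrier the changes in zero-point energy, thermal enthalpy and, times minus the temperature, entropy. In electronic energy 11.3 kcal/mol, in free energy 24.2 kcal/mol: this reaction's correction comes to +12.9 kcal/mol. The entropy term alone comes to +12.2 kcal/mol: at the saddle point two molecules move as one unit, and free motion has turned into vibration. 641 reactions counted for the class: a median correction of +14.4 kcal/mol, four in five between +13.4 kcal/mol and +15.5 kcal/mol; here it lies under that range. Adding 14.4 kcal/mol to the electronic barrier of each of these reactions gave the one in free energy to within 1.1 kcal/mol in at least four cases in five: the margin to keep. This reaction's own sum, 25.7 kcal/mol, misses the computed 24.2 kcal/mol by 1.5 kcal/mol: outside the margin.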